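Which groups sit on the reacting atoms can be read directly from the reaction under discussion, `COC/[CH:2]=[S+:1]/[O-:5].COC(=O)[C:8]#[C:6]C(F)(F)F>>COC[C@H:2]1[S:1][O:5][C:6](C(F)(F)F)=[C:8]1C(=O)OC`. In the reactant on the left, C2 carries one hydrogen and a methoxymethyl group and is doubly bonded to S1, and S1 in turn carries O5. The drawing places a formal positive charge on S1 and a formal negative charge on O5. In the other reactant, C8 and C6 are the two ends of a triple bond. C8 bears the methyl ester group, C6 bears the trifluoromethyl group, and neither carbon bears a hydrogen.

The product can be read atom by atom. C2 holds C8 and S1, S1 holds O5, O5 holds C6, and C6 is doubly bonded to C8, so a ring of five atoms closes. Two bonds form, C2-C8 and O5-C6. The step as drawn thus pairs C2 with the carbon bearing the ester group and O5 with the carbon bearing the trifluoromethyl group. Both formal charges are absent from the product as drawn, where S1 has two single bonds, one to C2 and one to O5. The methoxymethyl group and the hydrogen stay on C2, which is drawn as a stereocentre of one configuration. The ester group and the trifluoromethyl group keep their places on the ring carbons and take part in no bond change. At the saddle point the reacting atoms form a ring of five atoms. How high that saddle point stands is a question for the calculation.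

Each number in a solvent rests on single points at the gas-phase geometries, in electronic energy at B3LYP-D3(BJ)/def2-SVP, and is set against the gas phase; the barrier is counted from the complex of the two partners; up to 0.5 kcal/mol counts as about the same. For the step as drawn, the calculation finds a barrier of 9.5 kcal/mol in the gas phase. Acetonitrile raises the barrier by 0.7 kcal/mol in the conductor-like model and raises it by 0.5 kcal/mol in SMD: the second counts as about the same as in the gas phase. Toluene raises the barrier by 0.3 kcal/mol in the conductor-like model and raises it by 0.2 kcal/mol in SMD: both count as about the same as in the gas phase. Acetonitrile and toluene leave the barrier about where the other does, 0.4 kcal/mol apart, both in the conductor-like model. By charge is meant the IAO charge. The labelled atoms are C2, S1, O5, C6 and C8, the ring atoms of the product as drawn: C2-C8 and O5-C6 are the new bonds, C2-S1 drops to a single bond, C8-C6 drops to a double bond, and S1-O5 is drawn single on both sides. At the transition state the labelled atoms bear 0.34 e less charge, signs aside, than at the reactant end of the path. Take 100 steps computed alike whose labelled atoms bear over 0.10 e less charge, signs aside, at the transition state: acetonitrile in the conductor-like model lowers the barrier in 31 of them, leaves it about the same in 36 and raises it in 33; this step is among the 33 with the higher barrier; in SMD acetonitrile leaves this step's barrier about the same.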